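Start with the alkyne `Brc1ccc(C[C:3]#[CH:8])cc1`: its end carbon C8 carries one hydrogen, and the inner carbon C3 carries a methylene group, which ties it to a benzene ring with a bromine at the opposite ring position. The borane `C[BH:9]C` is dimethylborane, with two methyl groups and the hydrogen H9 on B9. The whole step is drawn as `Brc1ccc(C[C:3]#[CH:8])cc1.C[BH:9]C>>C[B:9](C)/[CH:8]=[CH:3]/Cc1ccc(Br)cc1`. The step drawn here, read from left to right, is a hydroboration of an alkyne by a free monomeric borane, boron and hydrogen adding to one side over four centres. The product `C[B:9](C)/[CH:8]=[CH:3]/Cc1ccc(Br)cc1` is an alkenylborane. On the product side two bonds are new: C8-B9 joins boron to the end carbon, and C3-H9 puts the hydrogen on the inner carbon. One bond is gone, B9-H9, as H9 passes from B9 to C3. C8-C3, a triple bond in the alkyne, is drawn as a double bond in the product. C8 now carries its own hydrogen and the dimethylboryl group, and C3 carries the former H9 and the methylene group. Across that double bond, B9 and the methylene group stand trans, which places B9 and H9 on the same side. B9 ends with three carbons around it: the two methyl carbons and C8. The energies are electronic, in the gas phase; each reaction energy is taken between the separate, relaxed molecules of the two sides; both levels are run on one set of geometries, from B3LYP-D3(BJ)/def2-SVP. From B3LYP-D3(BJ)/def2-SVP to B3LYP-D3(BJ)/def2-TZVP this step's reaction energy goes from -55.5 kcal/mol to -51.2 kcal/mol, a shift of +4.3 kcal/mol. Within the class, over 155 counted steps, the shift has its median at +4.6 kcal/mol; +4.1 kcal/mol to +5.4 kcal/mol holds eight of ten; this step, one of those counted, lies inside that span. For a further step in this class, add 4.6 kcal/mol to the value at B3LYP-D3(BJ)/def2-SVP, and the result estimates that step's reaction energy at B3LYP-D3(BJ)/def2-TZVP, allowing 0.8 kcal/mol, as far as that span reaches from the median; that margin is on the change of level alone. Worked on this step, -55.5 kcal/mol plus 4.6 kcal/mol makes -50.9 kcal/mol; the calculation at B3LYP-D3(BJ)/def2-TZVP has -51.2 kcal/mol, 0.3 kcal/mol away, inside the margin; the rule aside, 4.3 kcal/mol separates the value at B3LYP-D3(BJ)/def2-SVP from the value at B3LYP-D3(BJ)/def2-TZVP.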